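Let us start with what stands on the board: `C[C-:6](C)/[NH+:2]=[N:3]/O.[H][H]>>C[CH:6](C)[NH:2][NH:3]O`. In `C[C-:6](C)/[NH+:2]=[N:3]/O` the carbon C6 carries two methyl groups and a formal negative charge. Its neighbour N2 bears one hydrogen and a formal positive charge, and N2 is drawn with a double bond to N3. N3 in turn holds a hydroxyl group. The partner is simply `[H][H]`, the atoms Ha and Hb joined to each other.

What has to happen on the way to `C[CH:6](C)[NH:2][NH:3]O`? We read it off the labels. Ha-Hb breaks. C6-Ha forms, and N3-Hb forms. The two hydrogens thus end up on the outer atoms of the chain C6, N2, N3, while N2 keeps its own hydrogen and both formal charges are gone in the product as drawn.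

Now we need an energy, and with it a convention: unless something else is named, an energy here is an electronic energy at B3LYP-D3(BJ)/def2-SVP in the gas phase, and a barrier is counted from the separated molecules. The saddle point and the minima on both sides were optimised at B3LYP-D3(BJ)/def2-SVP; all other levels are single points on those structures. How high does the barrier stand at the geometry's own level? For this step we have a 16.8 kcal/mol barrier in electronic energy above the separated molecules at B3LYP-D3(BJ)/def2-SVP in the gas phase.

What does the number become at the other levels? We take the closest name to begin with, the same basis set: the single points yield a 20.2 kcal/mol barrier in electronic energy above the separated molecules at B3LYP/def2-SVP//B3LYP-D3(BJ)/def2-SVP in the gas phase. Put as a shift, in electronic energy in the gas phase, the change from B3LYP-D3(BJ)/def2-SVP to B3LYP/def2-SVP//B3LYP-D3(BJ)/def2-SVP raises the barrier, counted from the separated molecules, by 3.4 kcal/mol.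

Next we turn to the two levels with the other basis set. One of them gives a 21.2 kcal/mol barrier in electronic energy above the separated molecules at M06-2X/def2-TZVP//B3LYP-D3(BJ)/def2-SVP in the gas phase. Here, in electronic energy in the gas phase, the change from B3LYP-D3(BJ)/def2-SVP to M06-2X/def2-TZVP//B3LYP-D3(BJ)/def2-SVP raises the barrier, counted from the separated molecules, by 4.4 kcal/mol.

The remaining level leaves us with an 18.7 kcal/mol barrier in electronic energy above the separated molecules at ωB97M-V/def2-TZVP//B3LYP-D3(BJ)/def2-SVP in the gas phase. As for its shift, in electronic energy in the gas phase, the change from B3LYP-D3(BJ)/def2-SVP to ωB97M-V/def2-TZVP//B3LYP-D3(BJ)/def2-SVP raises the barrier, counted from the separated molecules, by 1.9 kcal/mol.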